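Let us look at the drawing on the board, `C1C[N+:4]([O-:1])=[CH:5]C1.C/[CH:6]=[CH:8]/C>>C[C@@H:6]1[C@@H:5]2CCC[N:4]2[O:1][C@H:8]1C`. On the left, C5 carries one hydrogen and sits in a five-membered ring with N4, which bears the positive formal charge, and O1 hangs on N4 with the negative one. On the alkene, C6 and C8 each carry one methyl group and one hydrogen, and the two methyl groups stand trans. Two bonds form, C5-C6 and O1-C8, and a new five-membered ring closes through O1, N4, C5, C6 and C8. C5-N4 drops to a single bond, and so does C6-C8.

As drawn, from left to right, this step is a 1,3-dipolar cycloaddition of a nitrone to an alkene.

Before we touch the calculation, what should we look for? The forecaster reasoned that the nitrone is a fairly reactive dipole. From the structures one would expect the methyl groups on both reacting carbons to make the barrier higher than for a terminal alkene. The forecaster reasoned that the ring locks the nitrone in a reactive geometry and that this should help. The forecaster also reasoned that trading the two double bonds for two new single bonds should release energy, and that the new ring should give some of it back.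

Now for the energies: energies are given in electronic energy at ωB97M-V/def2-TZVP//B3LYP-D3(BJ)/def2-SVP in the gas phase and a barrier is counted from the separated molecules, unless something else is named. The calculation gives a barrier that comes to 14.5 kcal/mol above the separated molecules, in electronic energy at ωB97M-V/def2-TZVP//B3LYP-D3(BJ)/def2-SVP in the gas phase. The blind forecast of 15.0 kcal/mol for the barrier in electronic energy above the separated molecules at ωB97M-V/def2-TZVP//B3LYP-D3(BJ)/def2-SVP in the gas phase lies 0.5 kcal/mol over the calculated value and counts as a hit.

Let us walk along the kinds of energy. Next on the board comes a barrier that comes to 16.2 kcal/mol above the separated molecules, in electronic energy with zero-point energy at ωB97M-V/def2-TZVP//B3LYP-D3(BJ)/def2-SVP in the gas phase. Beside it we write a barrier that comes to 15.5 kcal/mol above the separated molecules, in enthalpy at ωB97M-V/def2-TZVP//B3LYP-D3(BJ)/def2-SVP in the gas phase. Then we reach a barrier that comes to 28.5 kcal/mol above the separated molecules, in free energy (harmonic, 1 atm) at ωB97M-V/def2-TZVP//B3LYP-D3(BJ)/def2-SVP in the gas phase. Grimme's treatment gives us a barrier that comes to 29.0 kcal/mol above the separated molecules, in free energy (low modes after Grimme, 1 atm) at ωB97M-V/def2-TZVP//B3LYP-D3(BJ)/def2-SVP in the gas phase.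

The standard state of a free energy is the reference concentration assigned to every species, a fixed gas pressure in one convention and a fixed molarity of dissolved species in the other. Under that second convention we have a barrier that comes to 26.6 kcal/mol above the separated molecules, in free energy (harmonic, 1 M) at ωB97M-V/def2-TZVP//B3LYP-D3(BJ)/def2-SVP in the gas phase. The low-mode version reads as a barrier that comes to 27.2 kcal/mol above the separated molecules, in free energy (low modes after Grimme, 1 M) at ωB97M-V/def2-TZVP//B3LYP-D3(BJ)/def2-SVP in the gas phase.

Now the other zero, the pair held as one minimum at the start of the path. Counted from the complex of the two partners the barrier in electronic energy at B3LYP-D3(BJ)/def2-SVP in the gas phase is 7.7 kcal/mol higher than counted from the separated molecules. One caution: in a basis of this size each partner borrows the other's basis functions once the two are close, which lowers the complex and the transition state by a few kcal/mol against the separated molecules (basis-set superposition). We go back now to the energies we began with.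

On that count we write a barrier that comes to 20.4 kcal/mol above the complex of the two partners, in electronic energy at ωB97M-V/def2-TZVP//B3LYP-D3(BJ)/def2-SVP in the gas phase. Its free-energy partner is a barrier that comes to 22.9 kcal/mol above the complex of the two partners, in free energy (low modes after Grimme, 1 atm) at ωB97M-V/def2-TZVP//B3LYP-D3(BJ)/def2-SVP in the gas phase.

Where does the step lead?

The step has a reaction energy that comes to -33.0 kcal/mol between the separate, relaxed molecules of the two sides, in electronic energy at ωB97M-V/def2-TZVP//B3LYP-D3(BJ)/def2-SVP in the gas phase. The blind forecast of -31.0 kcal/mol for the reaction energy in electronic energy between the separate, relaxed molecules of the two sides at ωB97M-V/def2-TZVP//B3LYP-D3(BJ)/def2-SVP in the gas phase lies 2.0 kcal/mol over the calculated value and counts as a hit. The path has a reaction energy that comes to -27.1 kcal/mol between the minima at the two ends of the path, in electronic energy at ωB97M-V/def2-TZVP//B3LYP-D3(BJ)/def2-SVP in the gas phase. We also note a reaction energy that comes to -20.6 kcal/mol between the minima at the two ends of the path, in electronic energy at B3LYP-D3(BJ)/def2-SVP in the gas phase.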